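`CC/[CH:9]=[N+:5](\C)[CH2-:2].C/[CH:3]=[CH:4]/C`

Two bonds have to be made, C9-C3 and C2-C4, in the reaction `CC/[CH:9]=[N+:5](\C)[CH2-:2].C/[CH:3]=[CH:4]/C>>CC[C@@H:9]1[N:5](C)[CH2:2][C@@H:4](C)[C@@H:3]1C`. Two drawn double bonds change as well: C9-N5 drops to a single bond, and C3-C4 drops to a single bond.

The partner `[CH2-:2]/[N+:5](C)=[CH:9]/CC` holds the chain C2, N5, C9. C2 is a methylene end with a formal negative charge, N5 carries a formal positive charge and a methyl group, and C9 carries an ethyl group and a double bond to N5. The partner `C/[CH:3]=[CH:4]/C` is an alkene, and its atoms C3 and C4 each bear a methyl group.

In the drawing, C9 meets C3 and C2 meets C4. Read along the new ring, the atoms run C9, N5, C2, C4, C3 and back to C9, a five-membered ring in the product `CC[C@H:9]1[C@@H:3](C)[C@H:4](C)[CH2:2][N:5]1C`. N5 and C2 carry no formal charge in it. C3 and C4 stay bonded to one another, and N5 stays bonded to both C9 and C2: the ring keeps those three links and adds the two new ones. Every group stays on its atom, and no hydrogen moves: C9, C3 and C4 have one each on both sides of the arrow, and C2 has two.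

The step drawn here, read from left to right, is a 1,3-dipolar cycloaddition of an azomethine ylide to an alkene.

To follow the path, its energies and bond orders need a common footing. The level is B3LYP-D3(BJ)/def2-SVP in the gas phase, the energies are given in electronic energy and a barrier is counted from the complex of the two partners, unless something else is named. The bond orders are of Wiberg's kind, in the IAO basis and the charges are IAO charges. Look at the pairs C9 and C3, and C2 and C4: the point at 25% of the stretch of the path in which the bonds change has an electronic energy at B3LYP-D3(BJ)/def2-SVP in the gas phase of 2.4 kcal/mol above the complex of the two partners, with 2.56 Å for C9-C3 (bond order 0.18), 2.58 Å for C2-C4 (0.19).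

Where does the transition state lie? 30% of the stretch of the path in which the bonds change lies before the transition state.

How high is the barrier at that transition state? The calculation gives a 2.6 kcal/mol barrier at B3LYP-D3(BJ)/def2-SVP in the gas phase, in electronic energy, above the complex of the two partners, beside a 4.2 kcal/mol barrier at ωB97M-V/def2-TZVP//B3LYP-D3(BJ)/def2-SVP in the gas phase, in electronic energy, above the complex of the two partners.

How far have the forming bonds C9-C3 and C2-C4 come at the transition state? Early or late is judged here by the bond orders: on average the two forming bonds have come 21% of their way at the transition state (early under 40%, late over 60%), which makes it early; the place on the way, in per cent of the stretch, is a second measure.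

The path runs in one stage. C9, C3, C2 and C4 are again the atoms to look at: the point at 98% of the stretch of the path in which the bonds change has an electronic energy at B3LYP-D3(BJ)/def2-SVP in the gas phase of 46.2 kcal/mol below the complex of the two partners, with 1.77 Å for C9-C3 (bond order 0.89), 1.65 Å for C2-C4 (0.93).

The path goes on beyond the point at 98% of that stretch: the energy there is still 13.8 kcal/mol above the minimum at the product end of the path. The step as a whole has a -60.0 kcal/mol reaction energy at B3LYP-D3(BJ)/def2-SVP in the gas phase, in electronic energy, between the minima at the two ends of the path.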